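How high is the barrier for this step, and what does its transition state look like: `c1c(N)c(ccc1)-c1cc2c([n:7]c1)[nH]nc2-c1ccc(cc1)OC.c1c([CH2:1][Br:9])ccc(F)c1>>c1(-c2c3c([nH]n2)[n+:7](cc(-c2c(N)cccc2)c3)[CH2:1]c2ccc(F)cc2)ccc(cc1)OC.[Br-:9]`?

The forecaster pictured the lone pair of N7 attacking C1 from the back, with bromide leaving from the opposite side.

As drawn, the step is a halide displacement at carbon by the ring nitrogen of a pyridine-type ring.

Look at what is drawn. In the substrate N7 belongs to the six-membered ring of a fused pair of rings. The five-membered ring bears an N-H group and the methoxyphenyl group, and the six-membered ring bears the aminophenyl group. In the fluorobenzyl bromide, C1 is the methylene carbon between the fluorophenyl ring and Br9. N7-C1 forms and C1-Br9 breaks. In the product N7 bears a positive formal charge and Br9 is bromide.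

The forecaster reasoned that two neutral partners turning into a cation and an anion would push the barrier up. It expected the benzylic carbon to be a good substitution centre because the ring should conjugate with C1 in the transition structure. The forecaster thought the large fused nucleophile, with its two aryl groups, could spread positive charge well. It judged that the para fluorine would change little. The forecaster assumed the neighbouring pyrazole hydrogen would add only slight hindrance. It also expected the two partners to be well bound to each other through contacts between their rings, and it reasoned that giving back some of this binding would raise the barrier again. The forecaster weighed these effects and guessed a value for the barrier. It expected C1-Br9 to stretch at the saddle point. The forecaster expected N7-C1 to stay somewhat long because it thought the benzylic centre would tolerate a looser transition state.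

Now to the calculation.

The energies and structures stem from OrbMol v2, which is a neural network potential.

The scale is gas-phase electronic energy, from the two partners' complex, if nothing else is said.

This step carries a barrier of 31.0 kcal/mol. The path began from a single initial conformer.

The blind guess of 21.0 kcal/mol for the barrier lies 10.0 kcal/mol under the calculated value.

Next comes the arrangement around the carbon under attack, with an angle N7-C1-Br9 of 160° at the transition state. The charges and the Wiberg bond orders stem from GFN2-xTB. The two changing bonds carry an N7-C1 bond order of 0.36 at the transition state and a C1-Br9 bond order of 0.43. Turning to the two partners, the substrate has given up charge at the saddle point, and the fluorobenzyl bromide has taken up charge at the transition state.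

That leaves the lengths. On the bromine side of the carbon, the computation shows C1-Br9 of length 1.96 Å at the path's start, set beside C1-Br9 measuring 2.59 Å at the transition state.

The forecast of 2.45 Å for C1-Br9 is 0.14 Å shorter than the calculated value.

Around the nitrogen, the optimised structures have N7-C1 of length 1.49 Å at the path's product end, set beside N7-C1 of length 1.94 Å in the transition state.

The guess of 2.05 Å for N7-C1 is 0.11 Å longer than the calculated value. The potential approximates ωB97M-V in def2-TZVPD.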